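Taken side by side, what does the calculation find for the two reactions that come next, step by step, from the structures to the last number? The first reaction is `N=[C:7]=[CH2:13].C[N:2]=[N+:11]=[N-:8]>>[H]/N=[C:7]1\[N:2](C)[N:11]=[N:8][CH2:13]1`, and the second reaction is `C[CH3:6].[H]/[N:4]=[NH+:9]\[C-:14]=C>>C=[C:14]([NH:9][NH2:4])[CH2:6]C`.

Going into the first reaction are the parent ketenimine and methyl azide. The ketenimine is a chain of three heavy atoms: a methylene end, C13, joined by a double bond to C7, and C7 joined by a double bond to a nitrogen with its hydrogen. Methyl azide is a chain of three nitrogens. N2 bears the methyl group and a double bond to N11; N11 carries a formal positive charge and a double bond to N8; and N8, at the open end of the chain, carries a formal negative charge. The hydrogens of this reaction sit on the methylene end, on the nitrogen of the ketenimine and in the methyl group, and the drawing changes none of their bonds.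

Two bonds form. C13-N8 forms between the methylene end and the open end of the azide, and N2-C7 forms between the methylated nitrogen and the middle carbon of the ketenimine. C13-C7 drops to a single bond, and N2-N11 drops to a single bond. What stands at the end and was not there at the start is a ring of five atoms: C7, N2, N11, N8 and C13, in that order around it. In this ring N2 bears the methyl group, N11 and N8 are drawn with a double bond between them, and C13 is a methylene group. C7 keeps its double bond to the nitrogen with its hydrogen, which stays outside the ring. The formal charges of the azide are gone from the drawing.

The level is ωB97M-V/def2-TZVP on geometries from B3LYP-D3(BJ)/def2-SVP in the gas phase throughout; each barrier is counted from the separated molecules. Temperature 298.15 K; zero-point and thermal terms from a frequency calculation at B3LYP-D3(BJ)/def2-SVP. For the first reaction, in kcal/mol: 24.1 in electronic energy, 25.2 with zero-point energy, 24.5 as an enthalpy, 35.8 as a free energy (harmonic, 1 atm), 34.7 as a free energy (low modes after Grimme, 1 M).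

The second reaction starts from ethane and from a short chain with formal charges. In ethane, C6 is one of the carbons, and H6 is one of the hydrogens on it. The charged chain begins at N4, which carries a hydrogen and a double bond to N9. N9 carries a hydrogen of its own and a formal positive charge, and it is joined to C14. C14 carries a formal negative charge and a double bond to a methylene end.

Here C6-C14 forms, N4-H6 forms and C6-H6 breaks, while N9-N4 drops to a single bond. H6 thus leaves carbon and ends on nitrogen. The product is an open chain. C14 keeps its double bond to the methylene end and now bears an ethyl group through C6, and it also bears the nitrogen chain through N9. N4 stands at the end of that chain with the former H6 beside its own hydrogen. The formal charges are gone from this drawing too, and no ring appears.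

The second reaction's barrier in kcal/mol: electronic energy 28.7; with zero-point energy 27.6; enthalpy 26.8; free energy (harmonic, 1 atm) 37.9; free energy (low modes after Grimme, 1 M) 36.1.

At 298.15 K a move of the standard state from 1 atm to 1 M takes 1.9 kcal/mol (RT ln 24.46) off both free-energy barriers: two molecules become one saddle point in each reaction. Apart from the standard state, the last step moves the first reaction's barrier by about +0.7 and the second's by about +0.1 kcal/mol: the low modes' treatment after Grimme.

Both drawings begin with a chain that carries formal charges and end with a neutral structure, and in both a bond between nitrogens drops to a single bond. In the first reaction both new bonds join carbon to nitrogen, and they close a ring. In the second reaction one new bond joins carbon to carbon, the other joins nitrogen to hydrogen, and the chain stays open. Every hydrogen of the first reaction ends on the atom that carried it at the start. Laid beside each other, the drawings offer one contrast among several: in the second reaction a hydrogen is among the atoms whose bonds form or break, in the first reaction none is; both start from two molecules and end as one; the two are paired because their electronic barriers lie within 5.0 kcal/mol, their heavy atoms within three, they share no molecule and are not of one class. In electronic energy the second reaction's barrier is the higher by 4.6 kcal/mol, in free energy (low modes after Grimme, 1 M) by 1.4 kcal/mol: the gap has shrunk by 3.2 kcal/mol. Step by step, the first reaction's barrier less the second's changes by +2.2 with zero-point energy, by +0.1 on the way to enthalpy, by +0.2 on the way to free energy and by +0.7 kcal/mol in the last step; a plus raises the first reaction's barrier against the second's. The largest of the four parts is that of zero-point energy; that step leads in 57 of every 100 pairs of this kind (a hydrogen at the changing bonds in one reaction alone; both from two molecules to one) chosen as this one is, computed alike, in which one step leads at all. With zero-point energy the second reaction's barrier changes by -1.1 and the first reaction's by +1.1 kcal/mol: the lower step is the second reaction's.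

In the second reaction as drawn, C6-H6 sits on the ethane, at the carbon that takes up the new bond to C14. The drawings show six bonds to hydrogen at the start of the first reaction and ten at the start of the second. Above 2,500 cm-1 the first reaction has six modes in the two separate molecules and six at the saddle point, the second ten and nine; in both the first count equals the number of bonds to hydrogen atoms; in the second reaction one bond to hydrogen breaks, C6-H6, and one such mode is missing at the saddle point; in the first reaction none breaks and none is missing. The modes above 2,500 cm-1 move the first reaction's barrier by -0.1 and the second's by -4.3 kcal/mol: the second reaction's part is the lower; all other modes together move the first's by +1.2 and the second's by +3.2 kcal/mol. In this pair, as in 67 of 100 of its kind, the lower zero-point step is that of the reaction with a hydrogen among the atoms whose bonds form or break; here every pair of the kind is counted, whichever step leads, and only the two zero-point steps are compared. The modes above 2,500 cm-1 are the stretches of the bonds to hydrogen; in the second reaction the hydrogen whose bond breaks has no such stretch at the saddle point, and that stretch's zero-point energy comes off the barrier; of the gap of 4.2 kcal/mol that the modes above 2,500 cm-1 put between the two zero-point steps, all other modes together close 2.0 kcal/mol again.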